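`C=[C:6]([O:2]C)[N:9](C(N)=O)[NH2:1]`

Let us start with the ring in which the bonds change. At the saddle point the reacting atoms form a ring of five: H1, N1, N9, C6 and O2, and round again to H1. We draw the reactant `C=[C:6]([O:2]C)[N:9](C(N)=O)[NH2:1]` on the board and trace it. N9 carries three things: the carbamoyl group, the amino nitrogen N1, and the vinyl carbon C6. C6 in turn holds the methoxy oxygen O2. So H1 on N1 and the oxygen O2 are linked through three atoms, N1, N9 and C6.

What must happen is read off the two sides of the arrow. The bond N1-H1 breaks. The bond C6-O2 breaks. The bond O2-H1 forms. That releases methanol, `CO`, and leaves `[H]/[N:1]=[N+:9](\C(N)=O)[C-:6]=C`, drawn with a positive formal charge on N9 and a negative one on C6. In the drawing, N9-N1 rises to a double bond.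

Now we need a height for this step, and a height always belongs to a level. Here is our convention: the level is B3LYP-D3(BJ)/def2-SVP in the gas phase and the energies are given in electronic energy, unless something else is named; a barrier is counted from the minimum at the reactant end of the path. The saddle point and the minima on both sides of it are optimised at that level, and every other level is a single point on those geometries.

For the geometry's own level the calculation gives a barrier of 70.8 kcal/mol in electronic energy above the minimum at the reactant end of the path at B3LYP-D3(BJ)/def2-SVP in the gas phase. Between the two ends it gives a reaction energy of 61.0 kcal/mol in electronic energy between the minima at the two ends of the path at B3LYP-D3(BJ)/def2-SVP in the gas phase.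

How much does the number move when we change the level? We take the nearest name first. For the climb the calculation gives a barrier of 70.8 kcal/mol in electronic energy above the minimum at the reactant end of the path at B3LYP/def2-SVP//B3LYP-D3(BJ)/def2-SVP in the gas phase. As for the shift, in electronic energy in the gas phase, the change from B3LYP-D3(BJ)/def2-SVP to B3LYP/def2-SVP//B3LYP-D3(BJ)/def2-SVP moves the barrier, counted from the minimum at the reactant end of the path, by 0.1 kcal/mol, which counts as about the same. For the two ends this level gives a reaction energy of 59.7 kcal/mol in electronic energy between the minima at the two ends of the path at B3LYP/def2-SVP//B3LYP-D3(BJ)/def2-SVP in the gas phase.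

And what of the remaining level on our board? There the calculation gives a barrier of 76.7 kcal/mol in electronic energy above the minimum at the reactant end of the path at M06-2X/def2-TZVP//B3LYP-D3(BJ)/def2-SVP in the gas phase. The ends of the path come with a reaction energy of 67.1 kcal/mol in electronic energy between the minima at the two ends of the path at M06-2X/def2-TZVP//B3LYP-D3(BJ)/def2-SVP in the gas phase. Set against the geometry's own level, in electronic energy in the gas phase, the change from B3LYP-D3(BJ)/def2-SVP to M06-2X/def2-TZVP//B3LYP-D3(BJ)/def2-SVP raises the barrier, counted from the minimum at the reactant end of the path, by 5.9 kcal/mol.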